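`N#CC[N:3]=[N+:8]=[N-:5].Fc1ccccc1[C:2]#[CH:4]`

Notes to self, one azide and one alkyne. Read the drawing first. N3 is the azide nitrogen that carries the cyanomethyl group, N8 is the central nitrogen and N5 is the unsubstituted terminal one. C2 is the alkyne carbon that carries the aryl ring, and that ring has a fluorine on the position beside the attachment point. C4 is the terminal alkyne carbon and still has its hydrogen. The whole step as drawn: `N#CC[N:3]=[N+:8]=[N-:5].Fc1ccccc1[C:2]#[CH:4]>>N#CC[n:3]1[n:8][n:5][cH:4][c:2]1-c1ccccc1F`. As drawn, from left to right, this step is a 1,3-dipolar cycloaddition of an azide to an alkyne.

Two bonds form, N3-C2 and N5-C4. The product has a five-membered ring made of N3, N8, N5, C4 and C2. In that ring the aryl group stands on C2, which is bonded to N3, so the two substituents end up on neighbouring ring atoms.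

Now what one would expect from the structures alone. The forecaster reasoned that the cyano group on the azide and the fluoroaryl group on the alkyne would bring the barrier slightly down. It reasoned that the ortho fluorine and the placement of the aryl ring next to N3 would push the barrier slightly up. The forecaster concluded that these pushes would roughly cancel. The forecaster expected the step to release energy because two new ring bonds would replace two pi bonds and the new ring would add a large stabilization.

Now the barrier, and what the word means here. Convention first: unless something else is named, an energy here is an electronic energy at ωB97M-V/def2-TZVP on geometries from B3LYP-D3(BJ)/def2-SVP in the gas phase and a barrier is counted from the separated molecules. The starting number for this saddle point is a barrier of 17.5 kcal/mol in electronic energy above the separated molecules at ωB97M-V/def2-TZVP//B3LYP-D3(BJ)/def2-SVP in the gas phase. The blind forecast of 24.5 kcal/mol for the barrier in electronic energy above the separated molecules at ωB97M-V/def2-TZVP//B3LYP-D3(BJ)/def2-SVP in the gas phase proved 7.0 kcal/mol too high.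

Every barrier from here on belongs to this same saddle point; the kind of energy and its treatment are what change. Zero-point energy comes first and gives a barrier of 18.0 kcal/mol in electronic energy with zero-point energy above the separated molecules at ωB97M-V/def2-TZVP//B3LYP-D3(BJ)/def2-SVP in the gas phase. At B3LYP-D3(BJ)/def2-SVP in the gas phase, electronic energy with zero-point energy in place of electronic energy moves the barrier, counted from the separated molecules, by 0.5 kcal/mol: the two values count as about the same.

The enthalpy of activation is the heat content of the saddle point minus that of the separated reactants, with zero-point and thermal terms included. For this step the calculation has a barrier of 17.8 kcal/mol in enthalpy above the separated molecules at ωB97M-V/def2-TZVP//B3LYP-D3(BJ)/def2-SVP in the gas phase. At B3LYP-D3(BJ)/def2-SVP in the gas phase, enthalpy in place of electronic energy moves the barrier, counted from the separated molecules, by 0.3 kcal/mol: the two values count as about the same.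

Moving to free energy, the step shows a barrier of 30.1 kcal/mol in free energy (harmonic, 1 atm) above the separated molecules at ωB97M-V/def2-TZVP//B3LYP-D3(BJ)/def2-SVP in the gas phase. At B3LYP-D3(BJ)/def2-SVP in the gas phase, free energy (harmonic, 1 atm) in place of electronic energy raises the barrier, counted from the separated molecules, by 12.6 kcal/mol. The treatment of low modes comes next, with a barrier of 31.5 kcal/mol in free energy (low modes after Grimme, 1 atm) above the separated molecules at ωB97M-V/def2-TZVP//B3LYP-D3(BJ)/def2-SVP in the gas phase. Switching the standard state gives a barrier of 28.2 kcal/mol in free energy (harmonic, 1 M) above the separated molecules at ωB97M-V/def2-TZVP//B3LYP-D3(BJ)/def2-SVP in the gas phase. Low modes after Grimme at that standard state give a barrier of 29.6 kcal/mol in free energy (low modes after Grimme, 1 M) above the separated molecules at ωB97M-V/def2-TZVP//B3LYP-D3(BJ)/def2-SVP in the gas phase.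

Last, where the step leads. The path delivers a reaction energy of -67.3 kcal/mol in electronic energy between the minima at the two ends of the path at ωB97M-V/def2-TZVP//B3LYP-D3(BJ)/def2-SVP in the gas phase. The geometry method has a reaction energy of -66.3 kcal/mol in electronic energy between the minima at the two ends of the path at B3LYP-D3(BJ)/def2-SVP in the gas phase. The step ends on a reaction energy of -74.5 kcal/mol in electronic energy between the separate, relaxed molecules of the two sides at ωB97M-V/def2-TZVP//B3LYP-D3(BJ)/def2-SVP in the gas phase. The blind forecast of -62.0 kcal/mol for the reaction energy in electronic energy between the separate, relaxed molecules of the two sides at ωB97M-V/def2-TZVP//B3LYP-D3(BJ)/def2-SVP in the gas phase proved 12.5 kcal/mol too high.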